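Trifluoromethyl member: `C[C@@H:6]1[CH:1]=[C:2](C(F)(F)F)[CH2:3][C:9]1=[O:8]>>C/[CH:6]=[CH:1]\[C:2](C(F)(F)F)=[CH2:3].[C-:9]#[O+:8]`

4-bromophenyl member: `C[C@H:6]1[CH:1]=[C:2](c2ccc(Br)cc2)[CH2:3][C:9]1=[O:8]>>C/[CH:6]=[CH:1]\[C:2](c1ccc(Br)cc1)=[CH2:3].[C-:9]#[O+:8]`

As drawn, from left to right, either reaction is a cheletropic loss of carbon monoxide from a cyclic ketone to a diene.

Same in both the trifluoromethyl member and the 4-bromophenyl member: the reactant is a five-membered cyclic ketone whose ring runs C6, C1, C2, C3, C9. C9 is the carbonyl carbon and carries O8. C1 and C2 share the ring's carbon-carbon double bond. C6 carries a methyl group and one hydrogen, C1 carries one hydrogen, and C3 is a ring methylene. C6-C9 and C3-C9 break, and these two bonds are what hold the carbonyl carbon in the ring. No new bond joins atoms that were apart. C1-C2 drops to a single bond. C6-C1 rises to a double bond, and so does C2-C3; C9-O8 rises to a triple bond.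

The one change between the members is the group on C2: a trifluoromethyl group in the trifluoromethyl member, a 4-bromophenyl group in the 4-bromophenyl member. Neither breaking bond touches C2; it stands next to C3, which loses its bond to C9. Two products come out: carbon monoxide, made of C9 and O8, and an open-chain diene with C3 as its methylene end, the varied group on C2 and the methyl group on C6.

The geometries come from B3LYP-D3(BJ)/def2-SVP for both levels; a barrier means, for both members, the height above the reactant at its lowest located minimum; all barriers here are electronic energies in the gas phase; which barrier is the lower is said only for gaps over 1.0 kcal/mol.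

At B3LYP-D3(BJ)/def2-SVP the barrier is 56.6 kcal/mol for the trifluoromethyl member and 58.0 kcal/mol for the 4-bromophenyl member, a gap of 1.4 kcal/mol with the trifluoromethyl member as the lower.

At B3LYP-D3(BJ)/def2-TZVP the calculation gives 52.9 kcal/mol for the trifluoromethyl member and 53.9 kcal/mol for the 4-bromophenyl member; with 1.0 kcal/mol between the two, the barriers are too close to call.

The change from B3LYP-D3(BJ)/def2-SVP to B3LYP-D3(BJ)/def2-TZVP moves the trifluoromethyl member's barrier by -3.7 kcal/mol and the 4-bromophenyl member's by -4.1 kcal/mol; the gap between the two, counted as the 4-bromophenyl member's barrier less the trifluoromethyl member's, changes from +1.4 kcal/mol to +1.0 kcal/mol, by 0.4 kcal/mol.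

Taking the counted pairs of the class together, 320 pairs of 264 reactions, the median size of a barrier's move is 3.4 kcal/mol, that of a gap's move 0.2 kcal/mol; 0.5 kcal/mol or less holds for eight of ten gaps; counted over the 131 pairs whose gap is called at B3LYP-D3(BJ)/def2-SVP: the same order at B3LYP-D3(BJ)/def2-TZVP in 107, the other order in none, too close to call in 24; this pair is one of those counted.

Where a further pair of the class comes in, the gap at B3LYP-D3(BJ)/def2-TZVP is usually found within 0.5 kcal/mol of the gap at B3LYP-D3(BJ)/def2-SVP; against a gap's 0.2 kcal/mol, a barrier's own median move is 3.4 kcal/mol: twice as much or more; none of these numbers says how accurate either level is.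

For this pair the gap's move is 0.4 kcal/mol: within the 0.5 kcal/mol of eight in ten; and the order that is called at B3LYP-D3(BJ)/def2-SVP cannot be called at B3LYP-D3(BJ)/def2-TZVP.

How often such an estimate holds was counted on some computed cases of the class; for further cases it may hold less often.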